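In `C=C1N(C)[C:1]1=[O:2].[H][H]>>C=C1N(C)[CH:1]1[OH:2]` the carbonyl carbon C1 has two neighbours besides O2: a nitrogen that carries a methyl group, and a carbon that carries an exocyclic methylene. The class of this step gathers steps that start from two molecules, drawn from a public data set and recomputed alike, in each of which, as here, a carbon-hydrogen bond forms, a hydrogen-oxygen bond forms, a hydrogen-hydrogen bond breaks and a carbon-oxygen double bond becomes a single bond. The class takes in which changing bonds share an atom and leaves out all else in a structure; in size the members go up to 9 non-hydrogen atoms. These three atoms, C1, the nitrogen and the methylene-bearing carbon, close a three-membered ring, with O2 outside it as the carbonyl oxygen of `C=C1[C:1](=[O:2])N1C`. The partner `[H][H]` is the hydrogen molecule, its two atoms Ha and Hb joined by a single bond and bonded to nothing else. Two molecules enter the step and one comes out. Both hydrogen atoms go to the carbonyl group: Hb to the carbon, Ha to the oxygen. The Ha-Hb bond breaks, C1-Hb forms as a new bond, O2-Ha forms as a new bond, and C1-O2 drops to a single bond. At the saddle point C1, O2, Ha and Hb form a ring of four atoms. In the product `C=C1[CH:1]([OH:2])N1C` C1 is a saturated ring carbon bearing Hb, and O2 is the oxygen of a hydroxyl group bearing Ha. The geometries come from B3LYP-D3(BJ)/def2-SVP; the barriers, electronic energies in the gas phase, count from the separated molecules. At B3LYP-D3(BJ)/def2-SVP this step's barrier is 70.1 kcal/mol, at ωB97M-V/def2-TZVP 72.2 kcal/mol: a move by +2.1 kcal/mol. Its class, 44 steps computed alike, has a median of +2.1 kcal/mol for that change, with eight of ten from +0.9 kcal/mol to +3.1 kcal/mol: this step lies inside that span. What carries over to a next step computed alike is the barrier at B3LYP-D3(BJ)/def2-SVP plus the class's median, with an allowance of 1.2 kcal/mol, as an estimate of the barrier at ωB97M-V/def2-TZVP: eight of ten or more of the counted steps lay inside. With nothing added this step's barriers at B3LYP-D3(BJ)/def2-SVP and at ωB97M-V/def2-TZVP lie 2.1 kcal/mol apart; the class's median added gives a sum of 72.2 kcal/mol, 0.0 kcal/mol away: within the allowance. This step is itself among the 44 steps counted.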